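The bonds to be made and broken are named by their atom labels in the drawn reaction `CC(=O)[N-:8][N+:7](C)=[CH2:2].NC(=O)[CH:4]=[CH2:6]>>CC(=O)[N:8]1[N:7](C)[CH2:2][C@H:4](C(N)=O)[CH2:6]1`. The step drawn here, read from left to right, is a 1,3-dipolar cycloaddition of an azomethine imine to an alkene. The azomethine imine is `[CH2:2]=[N+:7](C)[N-:8]C(C)=O`. Its carbon end is the methylene C2, drawn with a double bond to N7; N7 bears a methyl group and the positive formal charge. Its nitrogen end is N8, which bears an acetyl group and the negative formal charge. The alkene is acrylamide, `[CH2:6]=[CH:4]C(N)=O`, with the double bond C4-C6: C4 bears the carbamoyl group and one hydrogen, and C6 is a methylene end. The product side holds one molecule, `CC(=O)[N:8]1[CH2:6][C@@H:4](C(N)=O)[CH2:2][N:7]1C`. New on that side is C2-C4, which joins the methylene end of the azomethine imine to the alkene carbon bearing the carbamoyl group. Also new is N8-C6, which joins the negatively charged nitrogen to the methylene end of the alkene. No pair of bonded atoms comes apart: what is given up is the two drawn double bonds. C2-N7 drops to a single bond, and C4-C6 drops to a single bond. The new bonds close a ring of five atoms, a pyrazolidine, in which neither nitrogen carries a formal charge. C4 lies between C2 and C6 and is bonded to neither nitrogen; it is a stereocentre in the product, drawn with one configuration. In this class two molecules become one; for both reaction energies the reactant side's energy is taken off the product side's: a difference between the separate, relaxed molecules of the two sides; everything here is at B3LYP-D3(BJ)/def2-SVP in the gas phase, the geometries and harmonic frequencies too; each species counts as an ideal gas at 1 atm, 298.15 K. This step has an electronic reaction energy of -48.7 kcal/mol; in free energy it stands at -29.1 kcal/mol: a correction of +19.6 kcal/mol. By itself the entropy term is +15.6 kcal/mol: of two molecules' translation and rotation only one molecule's is left in the product; beside the entropy term stands +4.0 kcal/mol of zero-point energy and thermal enthalpy. Whatever the class, over 22,021 computed steps in which two molecules become one, the largest with 28 non-hydrogen atoms, around a median of +18.1 kcal/mol, four in five of the corrections lie from +16.1 kcal/mol to +19.7 kcal/mol; for a step whose class is not counted, that gives: electronic reaction energy plus 18.1 kcal/mol, margin 2.0 kcal/mol. That margin comes from the classes counted, most of them cycloadditions, and does not hold for every class: many steps that join two molecules add only about 15 kcal/mol. Counting this class alone, 238 steps give a median correction of +18.7 kcal/mol, four in five between +17.7 kcal/mol and +19.7 kcal/mol; this step's own correction lies inside that range. The class's rule gives a further step's reaction energy in free energy as its electronic reaction energy plus 18.7 kcal/mol, give or take 1.0 kcal/mol, that range's farthest reach from its median; the margins told here describe the correction's spread, not the reaction energy's accuracy. Worked on this step, the rule by the count of molecules gives -30.6 kcal/mol; computed: -29.1 kcal/mol; 1.5 kcal/mol apart, inside the count's margin of 2.0 kcal/mol. By the class's rule the estimate is -48.7 kcal/mol plus 18.7 kcal/mol, or -30.0 kcal/mol: a gap of 0.9 kcal/mol to the computed -29.1 kcal/mol, inside that rule's margin of 1.0 kcal/mol; on this step the class's rule is the closer of the two.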